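`COC(=O)[c:5]1[n:1][n:11][cH:7][n:6][n:2]1.C[Si](C)(C)[C:10]#[CH:9]`

Two bonds to make, C5-C9 and C7-C10, in the reaction as drawn: `COC(=O)[c:5]1[n:1][n:11][cH:7][n:6][n:2]1.C[Si](C)(C)[C:10]#[CH:9]>>COC(=O)[C@:5]12[N:1]=[N:11][C@H:7]([N:6]=[N:2]1)[C:10]([Si](C)(C)C)=[CH:9]2`. The step drawn here, read from left to right, is a Diels-Alder reaction of an azine with an alkyne. No link between two atoms is gone on the product side; everything else that changes is bond order.

Left side first. The azine `COC(=O)[c:5]1[n:1][n:11][cH:7][n:6][n:2]1` is a six-membered ring of four nitrogens and two carbons, with the two carbons never neighbours and the nitrogens in two adjacent pairs. C5 carries the methyl ester group and sits between N1 and N2. C7 carries a hydrogen and sits between N6 and N11. The partner `[CH:9]#[C:10][Si](C)(C)C` is a terminal alkyne: C9 carries a hydrogen, C10 carries the trimethylsilyl group, and a triple bond joins them.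

Note the pairing: the ester-bearing C5 bonds to the hydrogen-bearing C9, and the hydrogen-bearing C7 bonds to the silyl-bearing C10.

Right side: the single product `COC(=O)[C@:5]12[CH:9]=[C:10]([Si](C)(C)C)[C@H:7]([N:11]=[N:1]1)[N:6]=[N:2]2` is bicyclic, with C5 and C7 as bridgeheads. C5 now has four neighbours: the ester carbon, N1, N2 and C9. C7 has its hydrogen, N6, N11 and C10. Three two-atom bridges link the bridgeheads: N1-N11, N2-N6 and C9-C10.

Bond by bond, C5-N1, C5-N2, N6-C7 and N11-C7 each drops to a single bond. N1-N11 and N2-N6 each rises to a double bond. C9-C10 is triple on the left and double on the right.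

The comparison is of electronic energies in the gas phase; both levels are run on one set of geometries, from B3LYP-D3(BJ)/def2-SVP; a reaction energy is the difference between the separate, relaxed molecules of the two sides. From B3LYP-D3(BJ)/def2-SVP to B3LYP-D3(BJ)/def2-TZVP this step's reaction energy goes from -41.2 kcal/mol to -36.1 kcal/mol, a shift of +5.1 kcal/mol. For this class (182 counted steps), shifts run from +4.1 kcal/mol to +6.1 kcal/mol in eight cases of ten, with a median of +5.2 kcal/mol; among those counted, this step lies inside that span. With a further step of this class in hand, add 5.2 kcal/mol to its reaction energy at B3LYP-D3(BJ)/def2-SVP to estimate the one at B3LYP-D3(BJ)/def2-TZVP, with a margin of 1.1 kcal/mol (how far that span reaches from its median); the margin is on the shift between the two levels alone, not on how accurate either level is. Worked on this step, -41.2 kcal/mol plus 5.2 kcal/mol makes -36.0 kcal/mol, against -36.1 kcal/mol at B3LYP-D3(BJ)/def2-TZVP; the two values lie 0.1 kcal/mol apart, inside the margin; the rule aside, 5.1 kcal/mol separates the value at B3LYP-D3(BJ)/def2-SVP from the value at B3LYP-D3(BJ)/def2-TZVP.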